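The problem as it is set concerns one step, `C=[C:3]([NH:2][C:7](=O)O)[CH3:1]>>O=[C:7](O)[CH3:1].C=[C:3]=[NH:2]`, in which the reactant `C=[C:3]([CH3:1])[NH:2][C:7](=O)O` gives the two products `[CH3:1][C:7](=O)O` and `C=[C:3]=[NH:2]`. How high is the barrier, and which of the two carbon-carbon bonds at the methyl group, C1-C3 or C1-C7, is further along at the transition state? On the convention of the answer: the level is B3LYP-D3/TZVP in the gas phase and the energies are given in electronic energy, unless something else is named; a barrier is counted from the reactant as the data set optimised it on its own. The RGD1 data set reports no path followed from this saddle point at a DFT level; it assigned the saddle point to this reaction with a trained classifier; the energies, at B3LYP-D3/TZVP, are the set's own, and the bond orders and charges are ours, at B3LYP-D3(BJ)/def2-SVP on the set's geometries.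

The solution begins with the drawn structures. In the reactant the methyl carbon C1 sits on C3, which also carries a terminal methylene group and the nitrogen N2. N2 bears one hydrogen and is bonded to C7, the carbon of the acid group. In the products C1 is bonded to C7, and C3 and N2 remain in the second molecule, where their bond is drawn double. Three bonds therefore change as drawn: C1-C7 forms, C1-C3 breaks, and N2-C7 breaks. The four atoms C1, C3, N2 and C7 make up a ring of four at the transition state, and the methyl group is handed across it from one carbon to the other.

What would the structures alone suggest for the barrier? The forecaster reasoned that a methyl group should be a poor migrating group in a four-centre arrangement, since it has neither a lone pair nor a pi system to support the bridging. It reasoned that breaking N2-C7 should also cost the delocalisation of the nitrogen lone pair into the carbonyl group. The forecaster judged that the cumulated product should be high in energy, so that the driving force should be weak. A very high barrier was expected for these reasons.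

For this case the calculation gives a barrier of 114.2 kcal/mol in electronic energy at B3LYP-D3/TZVP in the gas phase (above the reactant as the data set optimised it on its own). On the barrier: the blind forecast of 75.0 kcal/mol for the barrier in electronic energy at B3LYP-D3/TZVP in the gas phase (above the reactant as the data set optimised it on its own) lies 39.2 kcal/mol under the calculated value. For the balance between the two sides the calculation gives a reaction energy in electronic energy at B3LYP-D3/TZVP in the gas phase (between the molecules of the two sides, each as the data set optimised it on its own) that comes to 36.9 kcal/mol. The back reaction, from acetic acid and its partner, has a reverse barrier in electronic energy at B3LYP-D3/TZVP in the gas phase (above the separate products, each as the data set optimised it on its own) that comes to 77.3 kcal/mol.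

The next question is the geometry of the four-membered ring. The forecaster pictured the methyl carbon roughly between C3 and C7, and both partial carbon-carbon bonds were expected to be stretched. It reasoned that N2-C7 should be substantially elongated though not broken, since its cleavage was thought to be driven by the arrival of the methyl group.

The saddle point of the calculation shows C1-C7 at 2.05 Å and C1-C3 at 2.24 Å and N2-C7 at 1.49 Å at the transition state. On the forming bond: the forecast of 2.20 Å for C1-C7 is 0.15 Å longer than the calculated value and counts as a hit. On the carbon-nitrogen bond: the forecast of 1.80 Å for N2-C7 is 0.31 Å longer than the calculated value.

The last question is how far each bond has changed, and this needs a definition: charges are IAO charges and bond orders are Wiberg bond orders in the IAO basis, at B3LYP-D3(BJ)/def2-SVP on the data set's geometries. For the bond that breaks at the methyl group, C1-C3 has made 71% of its change in bond order at the transition state, and for the bond that forms there, C1-C7 has made 41% of its change in bond order. For the carbon-nitrogen bond, N2-C7 has made 30% of its change in bond order. The remaining side of the ring shows a bond order of 1.63 for N2-C3. The migrating carbon carries a charge of -0.56 e on C1, and its new partner carries a charge of 0.55 e on C7. For the step as a whole, on average the three forming and breaking bonds stand at 48% of their change in bond order, and this is a central transition state.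

Answer: a barrier of 114.2 kcal/mol in electronic energy at B3LYP-D3/TZVP in the gas phase (above the reactant as the data set optimised it on its own); C1-C3 further along than C1-C7 at the transition state.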